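What does this step's barrier come to at two levels of theory, and what should I allow for on a next step of its class?

Start with what sits at the reacting atoms in `CC(C)(C)O/[CH:3]=[CH:4]\[CH2:7][N:6]=[N+:8]=[N-:5]>>CC(C)(C)O[C@H:3]([CH:4]=[CH2:7])[N:5]=[N+:8]=[N-:6]`. C3 bears a tert-butoxy group through its oxygen, along with one hydrogen, and is double-bonded to C4. C7 is a methylene carbon joined to C4 and to N6 of the azide group. As drawn, the oxygen and C7 stand on the same side of that double bond. The azide chain runs from N6 through N8, which carries the formal positive charge, to the terminal N5, which carries the formal negative charge.

The step drawn here, read from left to right, is a [3,3]-sigmatropic shift of an allylic azide (Winstein rearrangement).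

The N6-C7 bond breaks and the N5-C3 bond forms. Between those two carbons stands C4: C3-C4 drops to a single bond, and C7-C4 rises to a double bond. In the product, C3 is a stereocentre bearing the azide group through N5, and C7 is a terminal methylene of the new vinyl group on C3.

Geometries from B3LYP-D3(BJ)/def2-SVP; on them electronic energies in the gas phase, barriers from the reactant at its lowest located minimum.

From B3LYP/def2-SVP to B3LYP-D3(BJ)/def2-SVP this step's barrier goes from 24.1 kcal/mol to 22.5 kcal/mol: by -1.6 kcal/mol.

Computed alike, 141 steps of its class show a median move of -2.5 kcal/mol; eight of ten of those steps lie between -3.1 kcal/mol and -1.7 kcal/mol: this step lies over the upper end of that span.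

The barrier at B3LYP-D3(BJ)/def2-SVP of a next step computed alike is estimated by its barrier at B3LYP/def2-SVP with the class's median added, give or take 0.8 kcal/mol: no fewer than eight of ten counted steps lay within the allowance.

The bare distance between this step's two barriers is 1.6 kcal/mol; the class's median added gives a sum of 21.6 kcal/mol, 0.9 kcal/mol away: outside the allowance.

This step is one of the 141 steps counted.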